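What has to be made in `c1ccc([N+:5](=[CH2:8])[O-:3])cc1.C[C:2]#[C:6]c1ncco1>>C[C:2]1=[C:6](c2ncco2)[CH2:8][N:5](c2ccccc2)[O:3]1`? Two new bonds, C8-C6 and O3-C2, and the drawing marks none as broken. In `[CH2:8]=[N+:5]([O-:3])c1ccccc1`, C8 is a methylene carbon doubly bonded to N5. N5 also carries O3 and a phenyl ring, with a formal plus charge on N5 and a formal minus charge on O3. In `C[C:2]#[C:6]c1ncco1`, C2 carries a methyl group, C6 carries the oxazole ring, and a triple bond joins the two carbons. In the product `C[C:2]1=[C:6](c2ncco2)[CH2:8][N:5](c2ccccc2)[O:3]1`, C8-N5 drops to a single bond, C6-C2 stands as a double bond, both formal charges are gone, and O3, C2, C6, C8 and N5 make up a five-membered ring.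

The step drawn here, read from left to right, is a 1,3-dipolar cycloaddition of a nitrone to an alkyne.

At the saddle point the reacting atoms form a ring of five atoms. That saddle point and the minima on both sides were optimised at B3LYP-D3(BJ)/def2-SVP, and every other level here is a single point on those structures. A sceptic has two things to ask. How high is the barrier at the level of the optimisation? And how far does the figure differ from level to level on the same structures?

Any energy needs its terms stated, and the level is B3LYP-D3(BJ)/def2-SVP in the gas phase, the energies are given in electronic energy and a barrier is counted from the complex of the two partners, unless something else is named. The starting figure for this step is a 13.7 kcal/mol barrier in electronic energy above the complex of the two partners at B3LYP-D3(BJ)/def2-SVP in the gas phase. Now the other levels, one name at a time. The opening single point brings a 14.7 kcal/mol barrier in electronic energy above the complex of the two partners at B3LYP/def2-SVP//B3LYP-D3(BJ)/def2-SVP in the gas phase. Next comes a 15.4 kcal/mol barrier in electronic energy above the complex of the two partners at B3LYP-D3(BJ)/def2-TZVP//B3LYP-D3(BJ)/def2-SVP in the gas phase. Another name in the series supplies a 14.3 kcal/mol barrier in electronic energy above the complex of the two partners at M06-2X/6-31G(d)//B3LYP-D3(BJ)/def2-SVP in the gas phase. The remaining pair begins with a 16.0 kcal/mol barrier in electronic energy above the complex of the two partners at ωB97X-D/def2-SVP//B3LYP-D3(BJ)/def2-SVP in the gas phase. It closes with a 17.8 kcal/mol barrier in electronic energy above the complex of the two partners at ωB97X-D/def2-TZVP//B3LYP-D3(BJ)/def2-SVP in the gas phase.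

What of the product end of the path? The optimisation itself has a reaction energy of -47.9 kcal/mol in electronic energy between the minima at the two ends of the path at B3LYP-D3(BJ)/def2-SVP in the gas phase. The single points, in the same order, start with a reaction energy of -48.2 kcal/mol in electronic energy between the minima at the two ends of the path at B3LYP/def2-SVP//B3LYP-D3(BJ)/def2-SVP in the gas phase. Next stands a reaction energy of -42.7 kcal/mol in electronic energy between the minima at the two ends of the path at B3LYP-D3(BJ)/def2-TZVP//B3LYP-D3(BJ)/def2-SVP in the gas phase. The calculation then has a reaction energy of -53.3 kcal/mol in electronic energy between the minima at the two ends of the path at M06-2X/6-31G(d)//B3LYP-D3(BJ)/def2-SVP in the gas phase. After that comes a reaction energy of -53.8 kcal/mol in electronic energy between the minima at the two ends of the path at ωB97X-D/def2-SVP//B3LYP-D3(BJ)/def2-SVP in the gas phase. The series ends on a reaction energy of -48.7 kcal/mol in electronic energy between the minima at the two ends of the path at ωB97X-D/def2-TZVP//B3LYP-D3(BJ)/def2-SVP in the gas phase.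

How large is each gap in the barrier, counted from the level of the optimisation? Set against B3LYP-D3(BJ)/def2-SVP, B3LYP-D3(BJ)/def2-TZVP//B3LYP-D3(BJ)/def2-SVP raises the barrier, counted from the complex of the two partners, by 1.7 kcal/mol; both barriers are in electronic energy in the gas phase. Then, set against B3LYP-D3(BJ)/def2-SVP, M06-2X/6-31G(d)//B3LYP-D3(BJ)/def2-SVP moves the barrier, counted from the complex of the two partners, by 0.6 kcal/mol: the two values count as about the same; both barriers are in electronic energy in the gas phase. For the remaining pair, set against B3LYP-D3(BJ)/def2-SVP, ωB97X-D/def2-SVP//B3LYP-D3(BJ)/def2-SVP raises the barrier, counted from the complex of the two partners, by 2.3 kcal/mol; both barriers are in electronic energy in the gas phase. Lastly, set against B3LYP-D3(BJ)/def2-SVP, ωB97X-D/def2-TZVP//B3LYP-D3(BJ)/def2-SVP raises the barrier, counted from the complex of the two partners, by 4.1 kcal/mol; both barriers are in electronic energy in the gas phase.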